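`C[CH:2]=[C:7]=O.COc1ccccc1[CH:8]=[O:1]>>COc1ccccc1[C@@H:8]1[C@@H:2](C)[C:7](=O)[O:1]1`

`C[CH:2]=[C:7]=O.Fc1cc(F)cc([CH:8]=[O:1])c1>>C[C@H:2]1[C:7](=O)[O:1][C@@H:8]1c1cc(F)cc(F)c1`

The two reactions drawn here belong to one class: read from left to right, each is a [2+2] cycloaddition of a ketene with a carbonyl compound to a beta-lactone.

One thing differs between the two drawings: the aryl group on C8, the aldehyde carbon. The 2-methoxyphenyl member carries a benzene ring with a methoxy group on the ring carbon next to the one bonded to C8. The 3,5-difluorophenyl member carries a benzene ring with fluorines on two ring carbons, each separated by one ring carbon from the carbon bonded to C8. In both members the ring sits directly on C8, an atom that gains a bond, and the methoxy group and the fluorines stand further off, out on that ring.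

The other partner is one ketene for both: C2 carries a methyl group and a hydrogen and is double-bonded to C7, which carries the ketene oxygen. In the aldehyde, C8 is double-bonded to O1. Two bonds form: C2-C8 joins the methyl-bearing ketene carbon to the aldehyde carbon, and C7-O1 joins the central ketene carbon to the aldehyde oxygen. C2-C7 drops to a single bond, and C8-O1 drops to a single bond.

Each product has a four-membered ring of three carbons and one oxygen. In it, C7 remains a carbonyl carbon, C2 holds the methyl group, and C8 holds the aryl group of its member.

The two barriers have the same kind of zero: the separated molecules; which barrier is the lower is said only for gaps over 1.0 kcal/mol; the kind of energy and the level stay the same throughout: electronic energy, at B3LYP-D3(BJ)/def2-SVP; one set of geometries, from the gas phase, serves both media.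

In the gas phase the barrier is 13.5 kcal/mol for the 2-methoxyphenyl member and 16.1 kcal/mol for the 3,5-difluorophenyl member; the gap is 2.6 kcal/mol, and the lower barrier is the 2-methoxyphenyl member's.

The barriers in a conductor-like polarizable continuum model of toluene are 12.6 kcal/mol for the 2-methoxyphenyl member and 15.6 kcal/mol for the 3,5-difluorophenyl member; between the two lies a gap of 3.0 kcal/mol, the 2-methoxyphenyl member being the lower.

Going from the gas phase to the conductor-like model of toluene, the barrier of the 2-methoxyphenyl member moves by -0.9 kcal/mol, that of the 3,5-difluorophenyl member by -0.5 kcal/mol; the gap between the two, counted as the 3,5-difluorophenyl member's barrier less the 2-methoxyphenyl member's, changes from +2.6 kcal/mol to +3.0 kcal/mol, by 0.4 kcal/mol.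

With 458 pairs of 356 reactions of this class counted, barriers move by 0.5 kcal/mol in the median, gaps by 0.3 kcal/mol, each taken without its sign; in eight of ten pairs the gap moves by 0.7 kcal/mol at most; of the 335 pairs whose gap is called in the gas phase, the order in the conductor-like model of toluene is the same in 318, the reverse in none and too close to call in 17; this pair is among those counted.

When a further pair of the class is taken up, the gap in the conductor-like model of toluene is usually found within 0.7 kcal/mol of the gap in the gas phase; a barrier by itself moves by 0.5 kcal/mol in the median, more than a gap (0.3 kcal/mol) but less than twice as far; what is counted is what the change of medium does to a pair's gap, not the error of the continuum model.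

Here the gap moves by 0.4 kcal/mol, which is within the allowance of 0.7 kcal/mol; the 2-methoxyphenyl member has the lower barrier in the gas phase and in the conductor-like model of toluene alike: the order holds.

How often such an estimate holds was counted on some computed cases of the class; for further cases it may hold less often.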